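`COc1cccc(/[N:1]=[CH:5]/[C:6](C(F)(F)F)=[N+:3]=[N-:4])c1`

In the reactant, the imine nitrogen N1 carries an aryl ring with a methoxy group and is double-bonded to C5, which bears one hydrogen. C5 is joined to C6, and C6 carries both the trifluoromethyl group and the diazo group, in which N3 holds the formal positive charge and the terminal N4 the formal negative one. The reaction as drawn is `COc1cccc(/[N:1]=[CH:5]/[C:6](C(F)(F)F)=[N+:3]=[N-:4])c1>>COc1cccc(-[n:1]2[cH:5][c:6](C(F)(F)F)[n:3][n:4]2)c1`. The step drawn here, read from left to right, is a ring closure of an alpha-diazoimine to a 1,2,3-triazole.

Reactant and product are isomers: no atom enters or leaves. N1-N4 forms and joins the two ends of the chain. N1-C5 and C6-N3 drop to single bonds, and C5-C6 gains double-bond character. The product contains a five-membered ring, with the aryl group on one nitrogen and the trifluoromethyl group on a carbon. The saddle point and the minima on both sides were optimised at B3LYP-D3(BJ)/def2-SVP in the gas phase, and every other level here is a single point on those structures. How high is the saddle point above the reactant minimum, what energy separates the two minima, and how far do these numbers differ from level to level?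

What follows is electronic energy at B3LYP-D3(BJ)/def2-SVP in the gas phase, with each barrier counted from the minimum at the reactant end of the path, wherever nothing else is named. Closing N1-N4 meets a barrier that comes to 5.7 kcal/mol above the minimum at the reactant end of the path, in electronic energy at B3LYP-D3(BJ)/def2-SVP in the gas phase. The single point with the dispersion term taken away yields a barrier that comes to 6.3 kcal/mol above the minimum at the reactant end of the path, in electronic energy at B3LYP/def2-SVP//B3LYP-D3(BJ)/def2-SVP in the gas phase. The change of basis set, with the dispersion term restored, brings a barrier that comes to 7.0 kcal/mol above the minimum at the reactant end of the path, in electronic energy at B3LYP-D3(BJ)/def2-TZVP//B3LYP-D3(BJ)/def2-SVP in the gas phase. A second functional on that basis set returns a barrier that comes to 7.2 kcal/mol above the minimum at the reactant end of the path, in electronic energy at PBE0-D3(BJ)/def2-TZVP//B3LYP-D3(BJ)/def2-SVP in the gas phase.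

Now the two minima. Between reactant and product, the level of the geometry places a reaction energy that comes to -20.9 kcal/mol between the minima at the two ends of the path, in electronic energy at B3LYP-D3(BJ)/def2-SVP in the gas phase. The single point with the dispersion term taken away yields a reaction energy that comes to -20.0 kcal/mol between the minima at the two ends of the path, in electronic energy at B3LYP/def2-SVP//B3LYP-D3(BJ)/def2-SVP in the gas phase. The change of basis set brings a reaction energy that comes to -18.6 kcal/mol between the minima at the two ends of the path, in electronic energy at B3LYP-D3(BJ)/def2-TZVP//B3LYP-D3(BJ)/def2-SVP in the gas phase. The second functional returns a reaction energy that comes to -25.4 kcal/mol between the minima at the two ends of the path, in electronic energy at PBE0-D3(BJ)/def2-TZVP//B3LYP-D3(BJ)/def2-SVP in the gas phase.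

What separates each barrier from the one at the level of the geometry? At B3LYP-D3(BJ)/def2-SVP, in electronic energy, the D3(BJ) dispersion term moves the barrier, counted from the minimum at the reactant end of the path, by 0.6 kcal/mol: the two values count as about the same. For the change of basis set, with B3LYP-D3(BJ)/def2-SVP as the reference, B3LYP-D3(BJ)/def2-TZVP//B3LYP-D3(BJ)/def2-SVP gives a barrier, counted from the minimum at the reactant end of the path, that is 1.3 kcal/mol higher, in electronic energy in the gas phase. For the second functional, with B3LYP-D3(BJ)/def2-SVP as the reference, PBE0-D3(BJ)/def2-TZVP//B3LYP-D3(BJ)/def2-SVP gives a barrier, counted from the minimum at the reactant end of the path, that is 1.5 kcal/mol higher, in electronic energy in the gas phase.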